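The step `C/[C:7]([CH:8]=[O:2])=[C:4](\N)O>>C[C:7]1=[CH:8][O:2][C@:4]1(N)O` starts from a molecule with an amino group and a hydroxy group on C4, and a methyl group and a formyl group on C7, where C4 and C7 are joined by a double bond. A carbon-oxygen bond forms, a carbon-carbon single bond becomes a double bond, a carbon-carbon double bond becomes a single bond and a carbon-oxygen double bond becomes a single bond: this step and the other members of its class, steps that start from one molecule, taken from a public data set and computed anew, share this pattern of bonds. For the class it counts which bonds change and which of them share an atom, nothing else in the molecule; no member has more than 9 non-hydrogen atoms. The reactant `C/[C:7]([CH:8]=[O:2])=[C:4](\N)O` is an open chain: the C4-C7 double bond and the C8-O2 carbonyl double bond are linked through the C7-C8 single bond, giving a conjugated run of four atoms with C4 and O2 at its ends. C8 is the formyl carbon and bears one hydrogen, and O2 is bonded to C8 alone. The two ends of this run become bonded as C4-O2 forms. In the same step, C4-C7 drops to a single bond, C7-C8 rises to a double bond and C8-O2 drops to a single bond. At the saddle point the reacting atoms C4, C7, C8 and O2 form a ring of four atoms. The product `C[C:7]1=[CH:8][O:2][C@:4]1(N)O` contains a new four-membered ring with one oxygen atom and a C7-C8 double bond, and C4 is now a stereocentre bearing the amino group, the hydroxy group, O2 and C7. Barriers from the minimum at the reactant end of the path, in electronic energy, in the gas phase, on geometries optimised at B3LYP-D3(BJ)/def2-SVP. 49.3 kcal/mol at B3LYP-D3(BJ)/def2-SVP, 43.8 kcal/mol at ωB97M-V/def2-TZVP: this step's barrier moves by -5.5 kcal/mol between the two. Of its class 123 steps are computed alike: for them that move has a median of -2.1 kcal/mol, and eight of ten lie between -4.3 kcal/mol and -0.6 kcal/mol: this step lies under the lower end of that span. Here the allowance outweighs the class's median move, -2.1 kcal/mol; the barrier at ωB97M-V/def2-TZVP of a next step computed alike is estimated by its barrier at B3LYP-D3(BJ)/def2-SVP with the class's median added, give or take 2.2 kcal/mol: it held in eight of ten or more of these steps. With nothing added this step's barrier at B3LYP-D3(BJ)/def2-SVP lies 5.5 kcal/mol from the one at ωB97M-V/def2-TZVP; the class's median brings it to 47.2 kcal/mol, which is 3.4 kcal/mol off: outside the allowance. This step belongs to the 123 steps counted.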